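Start with the drawing, `C/[C:4](C(O)[NH:1]C)=[CH:8]/O>>C[C-:4]1[C@@H](O)[N@@H+:1](C)[C@H:8]1O`: N1 carries a methyl group and a hydrogen and is tied to a carbon that also bears a hydroxyl group; that carbon sits on C4, which carries a methyl group; C8, the other end of the double bond, carries a hydroxyl group and a hydrogen. The class of this step gathers steps that start from one molecule, drawn from a public data set and recomputed at one level, in each of which, as here, a carbon-nitrogen bond forms and a carbon-carbon double bond becomes a single bond. Of a structure only the changing bonds, and which of them have an atom in common, decide on membership; 10 non-hydrogen atoms is the largest member's size.

The reactant is an open chain, an enol with its double bond between C4 and C8, and N1, an amine nitrogen, stands two bonds from C4 through the hydroxyl-bearing carbon. Two bonds change, both at C8. N1-C8 forms, a new carbon-nitrogen bond from the amine nitrogen to the enol carbon that holds the hydroxyl group. C4-C8 drops to a single bond. The product is one molecule with a new four-membered ring of three carbons and one nitrogen. N1 now bears a formal positive charge and C4 a formal negative charge; C8 bears N1, C4, its hydroxyl group and its hydrogen. Both ring neighbours of N1 carry a hydroxyl group, and the two formal charges cancel.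

In this class one molecule passes through the saddle point; its barriers here are measured from the minimum at the reactant end of the path, at B3LYP-D3(BJ)/def2-SVP, gas phase, on that level's own geometries and harmonic frequencies. At absolute zero the vibrations still hold energy, the zero-point energy; its change up to the saddle point corrects the electronic barrier. The electronic barrier of this step, 66.1 kcal/mol, becomes 63.6 kcal/mol with zero-point energy: the correction amounts to -2.5 kcal/mol. Among 77 steps of this class the correction runs from -2.7 kcal/mol to -1.3 kcal/mol in four cases of five, with -2.0 kcal/mol as its median; the step told here lies inside that range. A margin of 0.7 kcal/mol around the electronic barrier less 2.0 kcal/mol took in at least four in five of these steps: keep it for a further step. The rule's answer for this step is 64.1 kcal/mol, the calculated barrier 63.6 kcal/mol; they part by 0.5 kcal/mol: inside the margin.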